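`FC(F)(F)[C:6]#[N+:3][O-:5].C[C@H](Br)[CH:8]=[O:7]`

Let us put the ring on the board: five reacting atoms, C6, N3, O5, C8 and O7, taken in that order around it. The step as drawn is `FC(F)(F)[C:6]#[N+:3][O-:5].C[C@H](Br)[CH:8]=[O:7]>>C[C@H](Br)[C@H:8]1[O:5][N:3]=[C:6](C(F)(F)F)[O:7]1`. As drawn, from left to right, this step is a 1,3-dipolar cycloaddition of a nitrile oxide to a carbonyl group.

Take the molecule on the left, `[O-:5][N+:3]#[C:6]C(F)(F)F`. C6 carries the trifluoromethyl group and stands in a triple bond to N3. N3 carries a formal plus charge, and O5, bonded to N3, carries a formal minus charge. Now the molecule on the right, `C[C@H](Br)[CH:8]=[O:7]`. C8 is the carbonyl carbon, doubly bonded to O7, and it carries one hydrogen and the neighbouring carbon that bears bromine and a methyl group.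

We compare the two sides of the drawing. Two bonds form, C6-O7 and O5-C8, and they close the ring. O7-C8 drops to a single bond. In the drawn ring, C6 and N3 stand in a double bond, O5 remains bonded to N3, and C8 holds both O5 and O7. The formal charges on N3 and O5 are gone from the drawing. Two things stay open: the height of the path and the place of its summit.

Two conventions go on the board. For the energies, the level is B3LYP-D3(BJ)/def2-SVP in the gas phase and the energies are given in electronic energy, unless something else is named; a barrier is counted from the complex of the two partners. For the bonds, the bond orders are of Wiberg's kind, in the IAO basis.

The path has a single stage. Along it we watch two pairs of atoms, C6 with O7 and O5 with C8: at 24% of the stretch of the path in which the bonds change the electronic energy at B3LYP-D3(BJ)/def2-SVP in the gas phase is 15.3 kcal/mol above the complex of the two partners, with C6-O7 at 2.07 Å (bond order 0.17), O5-C8 at 2.35 Å (0.15).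

Where does the transition state lie? The transition state lies at 38% of the stretch of the path in which the bonds change.

How high does that point stand? In the calculation, the climb to it comes out as a barrier of 17.4 kcal/mol in electronic energy above the complex of the two partners at B3LYP-D3(BJ)/def2-SVP in the gas phase. Right beside it stands a barrier of 17.9 kcal/mol in electronic energy above the complex of the two partners at ωB97M-V/def2-TZVP//B3LYP-D3(BJ)/def2-SVP in the gas phase.

How far have the bond changes come at that point? Judged by how far the bond changes have come at the transition state, 29% on average (under 40% early, over 60% late), the transition state is early; the per cent of the stretch says where it lies on the way, which is another measure.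

On the descent we return to the new bonds C6-O7 and O5-C8: at 97% of the stretch of the path in which the bonds change the electronic energy at B3LYP-D3(BJ)/def2-SVP in the gas phase is 20.4 kcal/mol below the complex of the two partners, with C6-O7 at 1.38 Å (bond order 1.02), O5-C8 at 1.59 Å (0.84).

The point at 97% of that stretch is not the path's end: its energy stands 7.9 kcal/mol above the minimum at the product end of the path. The calculation gives a reaction energy of -28.3 kcal/mol in electronic energy between the minima at the two ends of the path at B3LYP-D3(BJ)/def2-SVP in the gas phase. This step's reaction energy is better taken from ωB97M-V/def2-TZVP, which on the same geometries gives -38.7 kcal/mol.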